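Before any number, what do the drawn structures say? In `c1coc([C@@H:6]([CH:1]=[CH2:5])[O:4][C:2]#[N:3])c1` the carbon C6 carries three groups: a furan ring of five atoms, the vinyl group made of C1 and C5, and the oxygen O4 of a cyanate group, in which O4 is joined to C2 and C2 to the terminal nitrogen N3. In `c1coc(/[CH:6]=[CH:1]/[CH2:5][N:3]=[C:2]=[O:4])c1` the furan ring is untouched, C6 and C1 share a double bond, and C5 is a methylene carbon bound to N3 of an isocyanate group.

Which bonds must change to get from one to the other? N3-C5 forms. O4-C6 breaks. C6-C1 rises to a double bond, and C1-C5 drops to a single bond. Within the cyanate group, C2-O4 rises to a double bond, while the triple bond N3-C2 becomes a double bond. At the saddle point the reacting atoms form a ring of six atoms.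

The saddle point and the minima on both sides were optimised at B3LYP-D3(BJ)/def2-SVP; every other level is a single point on those geometries. What has to be fixed before a barrier means anything? The convention: barriers are counted from the reactant at its lowest located minimum; unless something else is named they are given in electronic energy, in the gas phase, at B3LYP-D3(BJ)/def2-SVP.

How far does the height of this one saddle point depend on the level named beside it? Take the other two levels in turn. Set against B3LYP-D3(BJ)/def2-SVP, B3LYP/6-31G(d)//B3LYP-D3(BJ)/def2-SVP moves the barrier, counted from the reactant at its lowest located minimum, by 0.6 kcal/mol, which counts as about the same, both in electronic energy in the gas phase. And for the remaining level, set against B3LYP-D3(BJ)/def2-SVP, ωB97M-V/def2-TZVP//B3LYP-D3(BJ)/def2-SVP raises the barrier, counted from the reactant at its lowest located minimum, by 5.7 kcal/mol, both in electronic energy in the gas phase.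

What are the heights themselves, in that same order of levels? Starting with the geometry's own level, the climb to the saddle point comes out as a barrier of 6.6 kcal/mol in electronic energy above the reactant at its lowest located minimum at B3LYP-D3(BJ)/def2-SVP in the gas phase. The second value is a barrier of 6.0 kcal/mol in electronic energy above the reactant at its lowest located minimum at B3LYP/6-31G(d)//B3LYP-D3(BJ)/def2-SVP in the gas phase. The third is a barrier of 12.3 kcal/mol in electronic energy above the reactant at its lowest located minimum at ωB97M-V/def2-TZVP//B3LYP-D3(BJ)/def2-SVP in the gas phase.

And what does each level say of the two sides? For the geometry's own level the calculation finds a reaction energy of -38.0 kcal/mol in electronic energy between the separate, relaxed molecules of the two sides at B3LYP-D3(BJ)/def2-SVP in the gas phase. Next comes a reaction energy of -36.4 kcal/mol in electronic energy between the separate, relaxed molecules of the two sides at B3LYP/6-31G(d)//B3LYP-D3(BJ)/def2-SVP in the gas phase. The remaining single points yield a reaction energy of -31.8 kcal/mol in electronic energy between the separate, relaxed molecules of the two sides at ωB97M-V/def2-TZVP//B3LYP-D3(BJ)/def2-SVP in the gas phase.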